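The question: which bonds have to be made and broken in `CC(=O)[N-:5]/[N+:3](C)=[N:8]/C.CS[C:7]#[C:2]C>>CS[C:7]1=[C:2](C)[N:5](C(C)=O)[N:3](C)[N:8]1C`, and where does the barrier of this step stand among its class? The step drawn here, read from left to right, is a 1,3-dipolar cycloaddition of an azimine to an alkyne. N8-C7 and N5-C2 are the two bonds to be made. No bond breaks as drawn. N8-N3 drops to a single bond, and C7-C2, a triple bond in the alkyne, becomes a double bond. N3-N5 is drawn as a single bond on both sides of the arrow.

The azimine `C/[N:8]=[N+:3](\C)[N-:5]C(C)=O` is an open chain of three nitrogen atoms. N5, at one end of the chain, carries the acetyl group and the formal negative charge. N3, in the middle, carries a methyl group and the formal positive charge. N8, at the other end, carries a methyl group and is joined to N3 by the double bond. The alkyne `C[C:2]#[C:7]SC` has two different ends: C7 carries a methylthio group, attached through sulfur, and C2 carries a methyl group. The drawing pairs the ends of the two molecules in one way: N8 with the sulfur-bearing C7, and the acetyl-bearing N5 with C2. At the saddle point the reacting atoms N5, N3, N8, C7 and C2 form a ring of five atoms.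

The product `CS[C:7]1=[C:2](C)[N:5](C(C)=O)[N:3](C)[N:8]1C` is neutral and has a new ring of five atoms, three nitrogen atoms in a row closed by the two alkyne carbons. Its ring atoms bear the acetyl group on N5, methyl groups on N3, N8 and C2, and the methylthio group on C7.

Counted from the separated molecules: electronic energies, gas phase, geometries from B3LYP-D3(BJ)/def2-SVP throughout. This step's barrier reads 14.9 kcal/mol at B3LYP/def2-SVP and 4.0 kcal/mol at B3LYP-D3(BJ)/def2-SVP, a move by -10.9 kcal/mol. The 255 steps of its class computed alike show -8.8 kcal/mol in the median for that change, eight of ten between -10.2 kcal/mol and -7.4 kcal/mol: this step lies under the lower end of that span. In eight of ten or more of these steps the class's median, added to the barrier at B3LYP/def2-SVP, gave the barrier at B3LYP-D3(BJ)/def2-SVP to within 1.4 kcal/mol: on a next step of the class computed alike allow for that much. For this step the sum is 6.1 kcal/mol and the barrier at B3LYP-D3(BJ)/def2-SVP 4.0 kcal/mol: 2.1 kcal/mol apart, outside the allowance.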